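Where along its path does the saddle point of this step lie, and how does that position stand among the steps of its class and beside other classes?

The groups on and next to the reacting atoms can be read from the drawn reaction, `CCOC(=O)[C:7](=[O:8])[CH:9]=[C:1]=[O:10].C[C:2](C(F)(F)F)=[O:3]>>CCOC(=O)[C:7]1=[CH:9][C:1](=[O:10])[O:3][C@:2](C)(C(F)(F)F)[O:8]1`. In the ketene, `CCOC(=O)[C:7](=[O:8])[CH:9]=[C:1]=[O:10]`, C7 carries an ethyl ester group and a double bond to O8, and it is joined to C9, which bears one hydrogen. C9 is doubly bonded to C1, and C1 is doubly bonded to O10, so C1 has two neighbours and no substituent of its own. In the carbonyl partner, `C[C:2](C(F)(F)F)=[O:3]`, C2 carries a methyl group, a trifluoromethyl group and a double bond to O3. The ester group thus sits directly on C7, the methyl and trifluoromethyl groups sit directly on C2, and a single hydrogen sits on C9, between C7 and C1.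

The step drawn here, read from left to right, is a [4+2] cycloaddition of an alpha-oxoketene with a carbonyl compound to a 1,3-dioxin-4-one.

Two bonds form in this step, and none breaks. O8-C2 forms between the oxygen on C7 and the carbon that bears the methyl and trifluoromethyl groups. C1-O3 forms between the central ketene carbon and the oxygen of the carbonyl partner. Each of the two new bonds therefore joins an oxygen of one molecule to a carbon of the other. O8-C7 drops to a single bond. C2-O3 drops to a single bond. C9-C1 drops to a single bond. C7-C9 rises to a double bond.

The product is `CCOC(=O)[C:7]1=[CH:9][C:1](=[O:10])[O:3][C@:2](C)(C(F)(F)F)[O:8]1`. Its ring runs from C7 through C9, C1, O3, C2 and O8 and back to C7, so it has six members, two of them oxygen atoms, with C2 between those two oxygens. C7 still bears the ester group and now stands in the ring double bond with C9, which still bears its hydrogen. C1 now has three neighbours: C9, O3 and O10, and O10 stands outside the ring. C2 now carries four different substituents, the methyl group, the trifluoromethyl group, O3 and O8, and it is drawn with one configuration.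

Counted from the complex of the two partners, the energies are electronic, at B3LYP-D3(BJ)/def2-SVP in the gas phase; how far a bond has come is measured by the share made of its change in Wiberg bond order from end to end of the path. This step's barrier is 8.6 kcal/mol and its reaction energy -19.2 kcal/mol. The saddle point has O8-C2 at 2.09 Å (bond order 0.21) and C1-O3 at 2.02 Å (bond order 0.24). The 91 steps of its class, computed alike, have a median of 24% for how far the two forming bonds have come at the saddle point, and eight of ten lie between 21% and 31%; here it is 24% on the mean: this step lies inside that span. Cut in two at their median reaction energy, -23.1 kcal/mol, these steps part so: the more downhill half has its saddle points at a median of 23%, the other half at 27%: in this class the bonds have come less far at the saddle points of the more downhill steps; this step is of the less downhill half. Three classes, computed alike and ordered by their median reaction energies, each with that median and, behind it, the median of how far the bonds have come at its saddle points: 449 steps of the kind a 1,3-dipolar cycloaddition of a sulfine (a thiocarbonyl oxide) to an alkene: -32.0 kcal/mol, 37%; this step's own class, 91 steps: -23.1 kcal/mol, 24%; 30 steps of the kind a four-centre elimination of a hydrogen halide: +14.2 kcal/mol, 50%. Within 7 points of the median of this step's class: there lie eight of ten or more of its steps, and so much a next step of the class has to allow for; less far the more downhill that next step is. At the more reliable ωB97M-V/def2-TZVP the median reaction energy for the 1,3-dipolar cycloaddition of a sulfine to an alkene would be about -28 kcal/mol in place of -32.0 kcal/mol.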